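As drawn, the step is `O=C1CC[N+:6](=[CH2:7])[N-:4]1.C[C:2](CC(F)F)=[O:1]>>C[C@:2]1(CC(F)F)[CH2:7][N:6]2CCC(=O)[N:4]2[O:1]1`. The first partner on the left is a five-membered ring. N6 carries the positive formal charge and N4, bonded to it, the negative one. C7 is a methylene end, drawn with a double bond to N6. N4 sits next to the ring's carbonyl carbon, and two methylene groups link that carbon back to N6. N6 is the middle atom of the dipole, with C7 and N4 at its ends. The second partner is a ketone. Its carbonyl carbon C2 carries O1 by a double bond, a methyl group, and a methylene group that leads on to a carbon with two fluorine atoms.

The step drawn here, read from left to right, is a 1,3-dipolar cycloaddition of an azomethine imine to a carbonyl group. This way round is one of two ways in which these two partners could add; calculation alone does not settle which way such partners take in an experiment.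

Two bonds form: C7-C2 joins one end of the dipole to the carbonyl carbon, and N4-O1 joins the other end to the carbonyl oxygen. C7-N6 drops to a single bond, and C2-O1 drops to a single bond. In the drawn product, C2 carries four different groups: the methyl group, the fluorinated chain, C7 and O1. N6 and N4 no longer carry a formal charge. The transition state followed here is exo: the methyl group on C2, the partner's reacting carbonyl carbon, points away from the dipole's middle atom, N6.

The setting, unless another is named: electronic energy, B3LYP-D3(BJ)/def2-SVP, the gas phase, with a barrier measured from the complex of the two partners. By bond order is meant the Wiberg bond order in the IAO basis, by charge the IAO charge.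

Where does the transition state lie? The transition state comes at 52% of the stretch of the path in which the bonds change. The atoms to watch are C7, C2, N4 and O1, and for these the point at 52% of the stretch of the path in which the bonds change has an electronic energy at B3LYP-D3(BJ)/def2-SVP in the gas phase of 34.4 kcal/mol above the complex of the two partners, with 1.77 Å for C7-C2 (bond order 0.69), 2.15 Å for N4-O1 (0.30).

How far have the bond changes come at the transition state? Judged by how far the bond changes have come at the transition state, 54% on average (under 40% early, over 60% late), the transition state is central; the per cent of the stretch says where it lies on the way, which is another measure.

How high is the climb? The calculation gives a barrier of 34.4 kcal/mol in electronic energy above the complex of the two partners at B3LYP-D3(BJ)/def2-SVP in the gas phase. Beside it stands a barrier of 36.2 kcal/mol in electronic energy above the complex of the two partners at ωB97M-V/def2-TZVP//B3LYP-D3(BJ)/def2-SVP in the gas phase.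

Do C7-C2 and N4-O1 change together or one after the other? Along the path N4-O1 lags behind C7-C2. C7-C2 has made half of its change by 40% of the stretch of the path in which the bonds change, and N4-O1 has made half of its change by 66% of that stretch.

Next, for C7, C2, N4 and O1, the point at 100% of the stretch of the path in which the bonds change has an electronic energy at B3LYP-D3(BJ)/def2-SVP in the gas phase of 31.5 kcal/mol above the complex of the two partners, with 1.59 Å for C7-C2 (bond order 0.93), 1.57 Å for N4-O1 (0.79). The path goes on beyond the point at 100% of that stretch: the energy there is still 2.5 kcal/mol above the minimum at the product end of the path. The step comes with a reaction energy of 29.0 kcal/mol in electronic energy between the minima at the two ends of the path at B3LYP-D3(BJ)/def2-SVP in the gas phase. With the geometries unchanged, a better level, ωB97M-V/def2-TZVP, gives this step a reaction energy of +21.8 kcal/mol.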